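`CC(=O)[CH:4]=[N+:9]=[N-:7].Clc1ccc(C[C:5]#[CH:6])cc1`

Two bonds have to be made here, C4-C5 and N7-C6, in `CC(=O)[CH:4]=[N+:9]=[N-:7].Clc1ccc(C[C:5]#[CH:6])cc1>>CC(=O)[C@H:4]1[N:9]=[N:7][CH:6]=[C:5]1Cc1ccc(Cl)cc1`. C4-N9 drops to a single bond. C5-C6 is a triple bond in the alkyne on the left and a double bond in the product, whose ring runs through C4, N9, N7, C6 and C5, five atoms as drawn.

As drawn, from left to right, this step is a 1,3-dipolar cycloaddition of a diazo compound to an alkyne.

We work from a saddle point optimised at B3LYP-D3(BJ)/def2-SVP, along with the minima on both sides. At this saddle point the reacting atoms form a ring of five atoms, and the carbonyl group on C4 is s-trans. Every other level we discuss today is a single point on those geometries. Two questions go on the board. How high is the barrier at the level of the optimisation? And what do the other levels give for the barrier and for the reaction energy?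

Unless something else is named, an energy here is an electronic energy at B3LYP-D3(BJ)/def2-SVP in the gas phase and a barrier is counted from the separated molecules. We start at the level of the optimisation, where the calculation gives a barrier that comes to 11.6 kcal/mol in electronic energy above the separated molecules at B3LYP-D3(BJ)/def2-SVP in the gas phase. For the whole step we write down a reaction energy of -49.9 kcal/mol in electronic energy between the separate, relaxed molecules of the two sides at B3LYP-D3(BJ)/def2-SVP in the gas phase.

Now we keep the functional and change the basis set. On those geometries we have a barrier that comes to 15.9 kcal/mol in electronic energy above the separated molecules at B3LYP-D3(BJ)/def2-TZVP//B3LYP-D3(BJ)/def2-SVP in the gas phase. Beside it on the board goes a reaction energy of -42.7 kcal/mol in electronic energy between the separate, relaxed molecules of the two sides at B3LYP-D3(BJ)/def2-TZVP//B3LYP-D3(BJ)/def2-SVP in the gas phase. Set against B3LYP-D3(BJ)/def2-SVP, B3LYP-D3(BJ)/def2-TZVP//B3LYP-D3(BJ)/def2-SVP raises the barrier, counted from the separated molecules, by 4.3 kcal/mol; both barriers are in electronic energy in the gas phase.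

Next we change the functional and take two basis sets in turn. With the earlier of the two, the calculation on those geometries yields a barrier that comes to 17.0 kcal/mol in electronic energy above the separated molecules at ωB97X-D/6-311+G(d,p)//B3LYP-D3(BJ)/def2-SVP in the gas phase. The whole step then stands at a reaction energy of -51.9 kcal/mol in electronic energy between the separate, relaxed molecules of the two sides at ωB97X-D/6-311+G(d,p)//B3LYP-D3(BJ)/def2-SVP in the gas phase. Set against B3LYP-D3(BJ)/def2-SVP, ωB97X-D/6-311+G(d,p)//B3LYP-D3(BJ)/def2-SVP raises the barrier, counted from the separated molecules, by 5.4 kcal/mol; both barriers are in electronic energy in the gas phase.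

We swap the basis set and stay with that functional, and the board gets a barrier that comes to 19.4 kcal/mol in electronic energy above the separated molecules at ωB97X-D/def2-TZVP//B3LYP-D3(BJ)/def2-SVP in the gas phase. For the step we note a reaction energy of -49.3 kcal/mol in electronic energy between the separate, relaxed molecules of the two sides at ωB97X-D/def2-TZVP//B3LYP-D3(BJ)/def2-SVP in the gas phase. Set against B3LYP-D3(BJ)/def2-SVP, ωB97X-D/def2-TZVP//B3LYP-D3(BJ)/def2-SVP raises the barrier, counted from the separated molecules, by 7.8 kcal/mol; both barriers are in electronic energy in the gas phase.

Another functional comes up now, and the calculation on the same geometries has a barrier that comes to 17.0 kcal/mol in electronic energy above the separated molecules at ωB97M-V/def2-TZVP//B3LYP-D3(BJ)/def2-SVP in the gas phase. Under it we write a reaction energy of -50.9 kcal/mol in electronic energy between the separate, relaxed molecules of the two sides at ωB97M-V/def2-TZVP//B3LYP-D3(BJ)/def2-SVP in the gas phase. Set against B3LYP-D3(BJ)/def2-SVP, ωB97M-V/def2-TZVP//B3LYP-D3(BJ)/def2-SVP raises the barrier, counted from the separated molecules, by 5.4 kcal/mol; both barriers are in electronic energy in the gas phase.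

One functional remains on our list, and on the same geometries it brings a barrier that comes to 19.1 kcal/mol in electronic energy above the separated molecules at M06-2X/def2-TZVP//B3LYP-D3(BJ)/def2-SVP in the gas phase. The step as a whole comes to a reaction energy of -45.2 kcal/mol in electronic energy between the separate, relaxed molecules of the two sides at M06-2X/def2-TZVP//B3LYP-D3(BJ)/def2-SVP in the gas phase. Set against B3LYP-D3(BJ)/def2-SVP, M06-2X/def2-TZVP//B3LYP-D3(BJ)/def2-SVP raises the barrier, counted from the separated molecules, by 7.5 kcal/mol; both barriers are in electronic energy in the gas phase.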